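`COC(=O)[C:1](C(C)=O)=[N+:3]=[N-:2].COC(=O)C[C:9]#[CH:4]`

I start with the ring of five atoms in which the bonds change: C1, N3, N2, C9 and C4. I write out the whole step.

`COC(=O)[C:1](C(C)=O)=[N+:3]=[N-:2].COC(=O)C[C:9]#[CH:4]>>COC(=O)C[C:9]1=[CH:4][C@@:1](C(C)=O)(C(=O)OC)[N:3]=[N:2]1`

As drawn, from left to right, this step is a 1,3-dipolar cycloaddition of a diazo compound to an alkyne.

Now I read the left side. In the diazo compound, C1 is the diazo carbon. It carries an ester group and an acetyl group. N3 is the middle nitrogen and has the formal plus charge. N2 is the end nitrogen and has the formal minus charge. The chain runs C1, N3, N2. In the alkyne, C4 is the end carbon and holds the hydrogen. C9 is the inner alkyne carbon. It carries a methylene group, and that methylene leads to another ester group.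

Now the right side. C1 is bonded to C4. N2 is bonded to C9. That closes the ring, with the chain C1, N3, N2 on one side and C9, C4 on the other. Two bonds form: C1-C4 and N2-C9. C1-N3 drops to a single bond. C4-C9 is drawn triple on the left and double on the right. In the ring, C1 holds four single bonds: to N3, to C4 and to the carbons of its two groups. The formal charges are gone on this side. The hydrogen is still on C4, and the methylene is still on C9.

That settles the drawing. I fix my terms next. Unless the sentence names something else, read every energy as electronic energy at B3LYP-D3(BJ)/def2-SVP in the gas phase and every barrier as measured from the complex of the two partners. The charges are IAO charges and the bond orders are of Wiberg's kind, in the IAO basis.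

I look at C1-C4 and N2-C9. At 3% of the stretch of the path in which the bonds change, the electronic energy at B3LYP-D3(BJ)/def2-SVP in the gas phase is 17.7 kcal/mol above the complex of the two partners, with C1-C4 at 2.54 Å (bond order 0.06), N2-C9 at 2.51 Å (0.06).

How high does the energy stand where C1-C4 and N2-C9 pass the saddle point? The step has a barrier that comes to 28.8 kcal/mol in electronic energy above the complex of the two partners at B3LYP-D3(BJ)/def2-SVP in the gas phase. Beside it stands a barrier that comes to 30.6 kcal/mol in electronic energy above the complex of the two partners at ωB97M-V/def2-TZVP//B3LYP-D3(BJ)/def2-SVP in the gas phase.

Where on the stretch does the transition state lie for C1-C4 and N2-C9? The transition state lies at 37% of the stretch of the path in which the bonds change.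

How far have C1-C4 and N2-C9 come at that saddle point? The two forming bonds have made 32% of their change in bond order at the transition state, on average: by that measure (under 40% early, over 60% late) it is early; where it lies on the way, in per cent of the stretch, is another measure. The path has a single stage.

Now I look at C1-C4 and N2-C9 again. At 98% of the stretch of the path in which the bonds change, the electronic energy at B3LYP-D3(BJ)/def2-SVP in the gas phase is 17.1 kcal/mol below the complex of the two partners, with C1-C4 at 1.56 Å (bond order 0.96), N2-C9 at 1.49 Å (1.02). From the point at 98% of that stretch the energy has 10.5 kcal/mol yet to fall to the minimum at the product end of the path. The step has a -27.6 kcal/mol reaction energy in electronic energy between the minima at the two ends of the path at B3LYP-D3(BJ)/def2-SVP in the gas phase.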